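`CC(=O)O[C:9]1=[CH:1][CH:10]=[C:4](C)[CH2:13][CH2:3]1.[CH2:8]=[CH2:5]`

On the six-membered ring of the left-hand molecule, C13 and C3 are neighbouring methylene carbons, and each carries one of the two named hydrogens, H13 on C13 and H3 on C3: `CC(=O)O[C:9]1=[CH:1][CH:10]=[C:4](C)[CH2:13][CH2:3]1.[CH2:8]=[CH2:5]>>CC(=O)O[c:9]1[cH:1][cH:10][c:4](C)[cH:13][cH:3]1.[CH3:8][CH3:5]`.

As drawn, from left to right, this step is a transfer of two hydrogens from a dihydroarene to an alkene, drawn as one step.

What stands next to these two carbons? C13 is bonded to C4, which bears a methyl group. C3 is bonded to C9, which bears the acetoxy group through its oxygen. C9 is double-bonded to C1 and C4 to C10, while C1 and C10, each bearing one hydrogen, are joined by a single bond.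

What is the partner? It is ethene, with C8 double-bonded to C5 and two hydrogens on each carbon.

Which bonds change? Two bonds break, H13-C13 and C3-H3, and two form, H13-C8 and H3-C5. C8-C5 drops to a single bond.

What is new in the products? The six-membered ring is now a benzene ring: C13-C3 gains double-bond character, and C13 and C3 each bear a single hydrogen. The other product is ethane, in which C8 bears the former H13 and C5 bears the former H3.

Harmonic frequencies, geometries and energies all come from B3LYP-D3(BJ)/def2-SVP, gas phase; both barriers are heights above the separated molecules; throughout this class two molecules meet at the saddle point. At absolute zero the vibrations still hold energy, the zero-point energy; its change up to the saddle point corrects the electronic barrier. This step's barrier: 22.4 kcal/mol in electronic energy, 19.8 kcal/mol with zero-point energy; the correction is -2.6 kcal/mol. 50 of this class's steps give a median correction of -3.1 kcal/mol; their middle four fifths span -3.6 kcal/mol to -2.4 kcal/mol; the step told here lies inside that range. Once 3.1 kcal/mol was taken off, the electronic barrier came within the margin, 0.7 kcal/mol, of the barrier with zero-point energy in at least four of five counted steps; estimate a further step likewise. Checked on this step itself: 19.3 kcal/mol from the rule, 19.8 kcal/mol from the calculation, a distance of 0.5 kcal/mol, inside the margin. On the same geometries the more reliable ωB97M-V/def2-TZVP gives this step an electronic barrier of 33.9 kcal/mol.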